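How high is the barrier when this ring throws out sulfur dioxide, and what does the transition state look like?

Let us begin with what the forecaster could see, and what not. It had the structures, `C[C:7]1=[C:3](c2ccccc2F)[CH2:5][S:8](=O)(=O)[CH2:4]1` going over to `C=C(C)C(=C)c1ccccc1F` and `O=S=O`, along with the list of bonds that change, the level and the medium. It had no number from the calculation.

Read the drawing with me first. The reactant holds a five-membered ring of one sulfur and four carbons. S8 carries two oxygens and sits between the methylene carbons C5 and C4. C3 carries the ortho-fluorophenyl group, C7 carries a methyl group, and a double bond joins C3 to C7. In the reaction C5-S8 breaks and C4-S8 breaks, which sets sulfur dioxide free. C3-C7 drops to a single bond, while C5-C3 and C7-C4 each rise to a double bond. What remains of the ring is a diene with two methylene ends.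

From these structures the forecaster reasoned that the extrusion would be concerted, with both carbon-sulfur bonds stretching in the same transition state. It reasoned that the very stable sulfur dioxide and the new conjugated diene would drive the step. It expected the cost to lie in breaking two polar carbon-sulfur bonds at once. The forecaster thought the methyl group on C7 would give slight stabilization to the developing pi system. The forecaster judged the aryl group on C3 to be the more important substituent. It expected the opening of the ring to bring the barrier somewhat under that of the parent ring.

On the lengths, the forecaster reasoned that the emerging double bond between C3 and C5 would conjugate with the aryl ring. It expected C5-S8 to end up a bit longer than C4-S8 at the transition state, and it pictured both bonds as clearly broken in character yet short of separation. It judged that the diene would still be twisted out of full conjugation at that point, and it concluded that the transition state would be central.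

Now for the calculation, starting with the energy. The level is B3LYP-D3(BJ)/def2-TZVP//B3LYP-D3(BJ)/def2-SVP in the gas phase and the energies are given in electronic energy with zero-point energy, unless something else is named; a barrier is counted from the reactant at its lowest located minimum. For the passage from `CC1=C(c2ccccc2F)CS(=O)(=O)C1` over the saddle point, the calculation finds a barrier in electronic energy with zero-point energy above the reactant at its lowest located minimum at B3LYP-D3(BJ)/def2-TZVP//B3LYP-D3(BJ)/def2-SVP in the gas phase that comes to 24.7 kcal/mol. The blind forecast of 31.0 kcal/mol for the barrier in electronic energy with zero-point energy above the reactant at its lowest located minimum at B3LYP-D3(BJ)/def2-TZVP//B3LYP-D3(BJ)/def2-SVP in the gas phase was 6.3 kcal/mol too high. For the step as a whole, the computed figure is a reaction energy in electronic energy with zero-point energy between the separate, relaxed molecules of the two sides at B3LYP-D3(BJ)/def2-TZVP//B3LYP-D3(BJ)/def2-SVP in the gas phase that comes to 12.8 kcal/mol.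

Next comes the geometry. In the ring, the two carbon-sulfur bonds begin with C5-S8 measuring 1.83 Å at the reactant end of the path and C4-S8 measuring 1.83 Å. At the saddle point, the optimised structure has C5-S8 measuring 2.15 Å at the transition state. The forecast of 2.38 Å for C5-S8 was 0.23 Å too long. Turning to the other bond, the same structure has C4-S8 measuring 2.44 Å. The forecast of 2.30 Å for C4-S8 was 0.14 Å too short, which counts as a hit. The guess that C5-S8 would be the longer of the two bonds did not hold: C4-S8 is the longer one.

Lengths are one gauge of the saddle point, and the electrons give another. Charges are IAO charges and bond orders are Wiberg bond orders in the IAO basis, at B3LYP-D3(BJ)/def2-SVP. The two carbon-sulfur bonds there show a bond order of 0.44 for C5-S8 at the transition state and a bond order of 0.29 for C4-S8. The carbon frame of the departing diene shows a bond order of 1.30 for C5-C3, a bond order of 1.42 for C7-C4 and a bond order of 1.40 for C3-C7.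

The charges are best read atom by atom, each beside its own starting value. Sulfur shows S8 with a charge of 1.92 e at the reactant end of the path, and then S8 with a charge of 1.52 e at the transition state. The methylene carbon next to the aryl-bearing carbon shows C5 with a charge of -0.44 e at the reactant end of the path, and then C5 with a charge of -0.35 e at the transition state. Its partner on the methyl side shows C4 with a charge of -0.45 e at the reactant end of the path, and then C4 with a charge of -0.31 e at the transition state.

That leaves the question of how far the breaking has come. C5-S8 has covered 45% of the way to its product bond order, and C4-S8 has covered 62% of the way to its product bond order. On average the two breaking bonds stand at 53% of their change in bond order, and along the path the bonds change in one stage. As for where the saddle point stands on the path, the blind forecast that the transition state would be central holds: the saddle point is central. For steps of this kind the more reliable ωB97M-V/def2-TZVP puts the barrier about 9 kcal/mol higher than B3LYP-D3(BJ)/def2-TZVP does.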